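The question is how high the barrier of the step `CC(=O)OC[C:5]1=[CH:6][CH:8]=[CH:2][CH2:7][S:4](=O)(=O)[CH2:3]1>>CC(=O)OC[C:5](/[CH:6]=[CH:8]\[CH:2]=[CH2:7])=[CH2:3].O=[S:4]=O` is, where it stands among the steps of its class, and what allowance that gives for a next step of the class. S4 carries two oxygens and is bonded to two methylene carbons, C3 and C7, in a seven-membered ring. Next to C3 stands C5, which bears an acetoxymethyl group and has a double bond to C6. Next to C7 stands C2, which bears one hydrogen and has a double bond to C8. The step drawn here, read from left to right, is a cheletropic loss of sulfur dioxide from a 2,7-dihydrothiepine 1,1-dioxide to a hexa-1,3,5-triene whose middle double bond is cis along the chain. Two bonds break, C7-S4 and C3-S4, and S4 departs with its two oxygens as `O=S=O`. Along the carbon chain, C7-C2, C8-C6 and C5-C3 each rise to a double bond, and C2-C8 and C6-C5 each drop to a single bond. The organic product `[CH2:7]=[CH:2]/[CH:8]=[CH:6]\[C:5](=[CH2:3])COC(C)=O` is an open triene running from C3 to C7, and these two atoms are now its terminal methylene carbons, each bonded to carbon alone. Electronic energies in the gas phase, barriers from the reactant at its lowest located minimum; both levels on geometries from B3LYP-D3(BJ)/def2-SVP. This step's barrier is 21.9 kcal/mol at B3LYP-D3(BJ)/def2-SVP and 39.0 kcal/mol at ωB97M-V/def2-TZVP: it moves by +17.1 kcal/mol. The 137 steps of its class computed alike show +16.9 kcal/mol in the median for that change, eight of ten between +16.2 kcal/mol and +17.3 kcal/mol: this step lies inside that span. For a next step computed alike, put the ωB97M-V/def2-TZVP barrier at the B3LYP-D3(BJ)/def2-SVP barrier plus the class's median, allowance 0.7 kcal/mol: for eight of ten or more of the counted steps the allowance was enough. With no median added, this step's two barriers, 21.9 kcal/mol and 39.0 kcal/mol, are 17.1 kcal/mol apart; the class's median added gives a sum of 38.8 kcal/mol, 0.2 kcal/mol away: within the allowance. This step belongs to the 137 steps counted.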